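Reactant end first, with nothing changed yet: two separate molecules, `C#[N+][NH-]` and `C#Cc1ncco1`. The step as drawn is `[CH:9]#[N+:1][NH-:7].c1coc([C:4]#[CH:3])n1>>c1coc(-[c:4]2[cH:9][n:1][nH:7][cH:3]2)n1`. The step drawn here, read from left to right, is a 1,3-dipolar cycloaddition of a nitrile imine to an alkyne.

Atom by atom, for when I come back to this cold. One molecule is a chain of three heavy atoms, C9, N1 and N7. C9 carries one hydrogen and is triple-bonded to N1. N1 bears the formal plus charge. N7 bears the formal minus charge and one hydrogen, and it is singly bonded to N1. The plus and the minus cancel, so this molecule is neutral overall.

The other molecule is an alkyne. It carries a five-membered ring holding one oxygen and one nitrogen. C4 is the alkyne carbon bonded to that ring, at the ring carbon between oxygen and nitrogen. C3 is the terminal alkyne carbon, with its hydrogen.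

C9 and N7 are the two ends of the chain, and C4 and C3 are the two alkyne carbons. Two bonds form: C9-C4 and N7-C3. The new ring reads C4, C9, N1, N7, C3 and back to C4, with a hydrogen on N7. In that ring C4 carries the oxygen-nitrogen ring and stands between C9 and C3. The drawn triple bonds C9-N1 and C4-C3 both become ring bonds. The product has no formal charges at all.

Two conventions for everything below. Energies are given in electronic energy at B3LYP-D3(BJ)/def2-SVP in the gas phase, unless something else is named, and a barrier is counted from the complex of the two partners. By bond order is meant the Wiberg bond order in the IAO basis, by charge the IAO charge.

The pairs to watch are C9 with C4 and N7 with C3. In the calculation, the point at 1% of the stretch of the path in which the bonds change has an electronic energy at B3LYP-D3(BJ)/def2-SVP in the gas phase of 8.7 kcal/mol above the complex of the two partners, with 2.63 Å for C9-C4 (bond order 0.07), 2.64 Å for N7-C3 (0.08).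

Where does the transition state lie? The transition state comes at 22% of the stretch of the path in which the bonds change. How high does it stand? The climb to it comes out as an 11.0 kcal/mol barrier above the complex of the two partners, in electronic energy at B3LYP-D3(BJ)/def2-SVP in the gas phase. The same geometry carries an 11.0 kcal/mol barrier above the complex of the two partners, in electronic energy at ωB97M-V/def2-TZVP//B3LYP-D3(BJ)/def2-SVP in the gas phase.

Is that saddle point early or late? Early or late is judged here by the bond orders: on average the two forming bonds have come 15% of their way at the transition state (early under 40%, late over 60%), which makes it early; the place on the way, in per cent of the stretch, is a second measure. For the whole stretch, along the path the bonds change in one stage.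

Now back to the same two pairs, C9 with C4 and N7 with C3. On the path, the point at 51% of the stretch of the path in which the bonds change has an electronic energy at B3LYP-D3(BJ)/def2-SVP in the gas phase of 7.1 kcal/mol below the complex of the two partners, with 1.92 Å for C9-C4 (bond order 0.68), 2.11 Å for N7-C3 (0.61).

From the point at 51% of that stretch the energy has 99.3 kcal/mol yet to fall to the minimum at the product end of the path. The calculation gives a -106.4 kcal/mol reaction energy between the minima at the two ends of the path, in electronic energy at B3LYP-D3(BJ)/def2-SVP in the gas phase.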